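Look at what sits on the ring in `O=C(C(F)(F)F)[C@H:6]1[CH:5]=[N:2][CH2:9]1`. You have a four-membered ring of C6, C5, N2 and C9, and only one ring atom carries anything other than hydrogen. That atom is C6: it bears one hydrogen and a ketone carbonyl group, and the carbonyl carbon in turn holds a trifluoromethyl group. What stands next to C6? On one side C5, a ring carbon with one hydrogen and a double bond to N2; on the other side C9, a methylene carbon bonded to N2. N2 bears no hydrogen and has its two ring neighbours as its only partners. C6 carries four different groups, and the structure draws it as a stereocentre. Here is the whole step with its labels: `O=C(C(F)(F)F)[C@H:6]1[CH:5]=[N:2][CH2:9]1>>O=C(C(F)(F)F)/[CH:6]=[CH:5]\[N:2]=[CH2:9]`. As drawn, from left to right, this step is a four-electron ring opening of a 1-azetine. Which bond goes? C6-C9 breaks, and the ring is open. The open chain is `[CH2:9]=[N:2]/[CH:5]=[CH:6]\C(=O)C(F)(F)F`. What is new in it? C6-C5 rises to a double bond, drawn with the carbonyl carbon and N2 on the same side. N2-C9 rises to a double bond, and C9 is now a methylene end with its two hydrogens. C5-N2 drops to a single bond, with C5 still bearing its one hydrogen. C6 is a stereocentre no more: it is now an alkene carbon with one hydrogen. The carbonyl group and its trifluoromethyl group stay on C6 on both sides of the arrow. Electronic energies in the gas phase, barriers from the reactant at its lowest located minimum; both levels on geometries from B3LYP-D3(BJ)/def2-SVP. This step's barrier is 28.6 kcal/mol at B3LYP-D3(BJ)/def2-SVP and 33.5 kcal/mol at ωB97M-V/def2-TZVP: it moves by +4.9 kcal/mol. Of its class 328 steps are computed alike: for them that move has a median of +3.7 kcal/mol, and eight of ten lie between +2.7 kcal/mol and +5.3 kcal/mol: this step lies inside that span. A next step of this class computed alike: its barrier at B3LYP-D3(BJ)/def2-SVP plus the class's median, give or take 1.6 kcal/mol, is what to expect at ωB97M-V/def2-TZVP: it held in eight of ten or more of these steps. For this step too the sum came within the allowance: 32.3 kcal/mol, 1.2 kcal/mol from its barrier at ωB97M-V/def2-TZVP.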